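`[c:10]1([c:2]([cH:3]ccc1)-[c:9]1[n:4]cn[n:1]1-[c:5]1cc(OC)c(c([cH:6]1)OC)OC)[O:8]C`

The moving part is the methoxyphenyl ring on C2, which turns against the triazole ring about the C2-C9 bond. The triazole ring also carries a trimethoxyphenyl ring through the N1-C5 bond.

`[c:10]1([c:2]([cH:3]ccc1)-[c:9]1[n:4]cn[n:1]1-[c:5]1cc(OC)c(c([cH:6]1)OC)OC)[O:8]C`

The step is the passage of two joined aromatic rings through a common plane. Next to the axis, C3 bears a hydrogen, C10 bears a methoxy group, N4 is bare and N1 bears an aryl ring. Both geometries and energies are those of OrbMol v2, which is a neural network potential.

The forecaster began from the wide exterior angles of the triazole ring, which were taken to hold its neighbours relatively far apart. The two flanking positions looked very different, one carrying only a lone pair and the other a bulky aryl ring. In the flat form, the forecaster judged the meeting of O8 and the nitrogen lone pair to be mildly repulsive rather than a hard clash, with the methyl group free to point away. The worse contact was placed on the other side, where H3 pressed on the ipso carbon and pi face of an aryl ring held roughly perpendicular to the triazole, a moderate clash eased by bending and by further turning of that ring. Some gain in conjugation between the anisole ring and the triazole was counted against this cost. The start was pictured as a twisted minimum, set by the crowded neighbour and the oxygen-nitrogen repulsion against the pull of conjugation. Adding the two contacts and subtracting the conjugation gain gave the forecaster a modest barrier, far below that of the path carrying the methoxy group past the aryl ring.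

The potential was fitted to ωB97M-V/def2-TZVPD. The geometry along the path comes first. In the flat form C10 lines up with N4, and C3 with N1. The angle between the two ring planes is about 70° at the outset, 0° at the top and about 70° at the finish. The forecast of 50° for the twist at the start was about 20° too narrow. The dihedral angle C10-C2-C9-N1 measures 180° at the top. On the edge where C10 faces N4, the closest contact at the top is O8···N4 at 2.63 Å. On the edge where C3 faces N1, the closest contact at the top is H3···C5 at 2.26 Å. At the top the angle C3-C2-C9 comes to 122°; it is 120° at the outset and 120° at the finish. C2-C9 stays at 1.48 Å throughout. The group joined through N1-C5 turns as well.

The energy comes next. Energies are gas-phase electronic energy, counted from the starting minimum. The passage has a barrier of 7.3 kcal/mol. The path was traced from a single initial conformer. For the barrier the guess stood at 5.0 kcal/mol, 2.3 kcal/mol too low. End minus start is 0.0 kcal/mol, too little to call one the lower. Only this passage was computed, not the one that brings C10 past N1.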